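A student asks: looking at `CCOC(=O)[C:4]1=[CH:7][C@H:9]2CC[C@@H:5]1[C:1]2=[O:6]>>CCOC(=O)[C:4]1=[CH:5]CC[CH:9]=[CH:7]1.[C-:1]#[O+:6]`, how high is the barrier, and what does the transition state look like?

The forecaster pictured C1 as a one-atom bridge between C5 and C9, a bridge that should leave as a unit. The step drawn here, read from left to right, is a cheletropic loss of carbon monoxide from a cyclic ketone to a diene.

You asked about a height and a shape, and both questions begin with the drawing, so let us read that slowly. In the ketone, C1 carries O6 and is bonded to both C5 and C9. C5 and C9 are also linked in two other ways: through C4 and C7, which share a double bond, and through two methylene groups. The ester group sits on C4. On the right of the arrow stand two molecules, `CCOC(=O)[C:4]1=[CH:5]CC[CH:9]=[CH:7]1` and `[C-:1]#[O+:6]`. C9-C1 and C5-C1 break, and C1 leaves with O6 as carbon monoxide. C9-C7 rises to a double bond, C4-C5 rises to a double bond, C7-C4 drops to a single bond, and C1-O6 rises to a triple bond. What remains is a six-membered ring with two double bonds and the ester group. Write those changes down before you look at any number, and you have everything that the drawing alone can give.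

Now follow the forecaster's thinking on the height. The forecaster reasoned that the small bridge would go, that a conjugated diene would form and that a gas would be set free. It concluded that the step should have a large driving force. It expected that driving force to keep the barrier down. It judged that both breaking bonds would be stretched but short of full separation at the transition state. The forecaster concluded that such a transition state should be called central.

The forecaster argued that the two breaking bonds need not stretch equally. It reasoned that C5 is bonded to C4 and that C4 carries the ester group. It mistakenly reasoned that partial radical or anionic character at C5 would spread through the double bond into the ester group; such character spreads to C7 and bypasses the ester, which sits on the middle carbon of that allyl unit. It also wrongly supposed that C9 would have only C7 to offer in that way, when such character at C9 can spread to C4 and into the ester group. The forecaster expected C5-C1 to be the longer of the two and expected C9-C1 to lag.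

Let us now set the drawing aside and open the calculation, taking one question at a time, energies first. What follows is free energy (harmonic, 1 M) at M06-2X/def2-TZVP on geometries from B3LYP-D3(BJ)/def2-SVP in the gas phase wherever nothing else is named, with each barrier counted from the minimum at the reactant end of the path. Across the reaction the calculation arrives at a -4.0 kcal/mol reaction energy in free energy (harmonic, 1 M) between the minima at the two ends of the path at M06-2X/def2-TZVP//B3LYP-D3(BJ)/def2-SVP in the gas phase. The climb itself is a barrier in free energy (harmonic, 1 M) above the minimum at the reactant end of the path at M06-2X/def2-TZVP//B3LYP-D3(BJ)/def2-SVP in the gas phase that comes to 29.6 kcal/mol. The blind forecast of 21.0 kcal/mol for the barrier in free energy (harmonic, 1 M) above the minimum at the reactant end of the path at M06-2X/def2-TZVP//B3LYP-D3(BJ)/def2-SVP in the gas phase was 8.6 kcal/mol too low.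

Your second question concerns the shape, and the bridge is the place to begin. Take C9-C1 on its own. The optimised structures have C9-C1 measuring 1.56 Å at the reactant end of the path and C9-C1 measuring 2.23 Å at the transition state. The forecast of 1.98 Å for C9-C1 was 0.25 Å too short. The other bond to C1 is C5-C1. Its course runs from C5-C1 measuring 1.55 Å at the reactant end of the path to C5-C1 measuring 2.01 Å at the transition state. The forecast of 2.12 Å for C5-C1 was 0.11 Å too long, which counts as a hit. Side by side, C9-C1 at the transition state, 2.23 Å, is longer than C5-C1, 2.01 Å. The forecast that C5-C1 would be the longer of the two, with C9-C1 lagging, does not hold.

Lengths are one way to follow a bond, and bond orders are another. By bond order is meant the Wiberg bond order in the IAO basis, by charge the IAO charge, at B3LYP-D3(BJ)/def2-SVP. The bond order of C5-C1 at the transition state, 0.45, is larger than that of C9-C1, 0.32. In the ring, the three carbon-carbon bonds that change show a bond order of 1.46 for C9-C7 at the transition state, a bond order of 1.31 for C4-C5 and a bond order of 1.34 for C7-C4. The carbon-oxygen bond stands at a bond order of 2.25 for C1-O6. The charge on the bridge carbon is worth a look too. Here we meet C1 with a charge of 0.40 e at the reactant end of the path and C1 with a charge of 0.20 e at the transition state.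

How far have the two breaking bonds come by that point? C9-C1 has covered 65% of the way to its product bond order, and C5-C1 has covered 51% of the way to its product bond order. The two breaking bonds have made 58% of their change in bond order on average. The path runs in one stage, with a synchronicity of 0.88 at the transition state. That leaves the look of the transition state as a whole. The blind forecast that the transition state would be central holds: the transition state is central.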